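`[H]/N=[CH:1]\[N+:2](=[CH2:6])[CH-:4]C`

Let us take today's case by its bonds. One bond has to be made, C4-C1, and one has to be broken, C1-N2. Here is the whole change with its labels: `[H]/N=[CH:1]\[N+:2](=[CH2:6])[CH-:4]C>>[H]/N=[CH:1]\[CH:4](C)[N:2]=[CH2:6]`.

Look at the starting structure, `[H]/N=[CH:1]\[N+:2](=[CH2:6])[CH-:4]C`. N2 carries the formal positive charge and holds three carbon neighbours: the methylene carbon C6, drawn with a double bond to it, the imine carbon C1, and C4. C4 carries the formal negative charge and a methyl group. Now look at the other end, `[H]/N=[CH:1]\[CH:4](C)[N:2]=[CH2:6]`. What has moved? The imine carbon C1, with its nitrogen and the hydrogen on it, has left N2 and is now attached to C4. N2 keeps C4 and keeps its double bond to C6, and both formal charges are gone. So the group migrates from one atom to its direct neighbour. Which atoms are involved in the shift itself? C1, N2 and C4, and these three labelled atoms form a ring at the transition state, while C6 stays outside that ring.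

That leaves you with several open questions. Where on the way from reactant to product does the transition state lie? What do C4-C1 and C1-N2 look like there? How high is the barrier? And does the path run through in one go, or does it pause somewhere?

Two conventions are needed at this point. On the bonds, the bond orders are of Wiberg's kind, in the IAO basis. On the energies, what follows is electronic energy at B3LYP-D3(BJ)/def2-SVP in the gas phase wherever nothing else is named, with each barrier counted from the minimum at the reactant end of the path.

Now walk along the path from the reactant end. The place to stop is the top, and what you look at there is the triangle: how close has C1 come to C4, and how does it still hold on to N2? The calculation finds that at 39% of the stretch of the path in which the bonds change the electronic energy at B3LYP-D3(BJ)/def2-SVP in the gas phase is 27.3 kcal/mol above the minimum at the reactant end of the path, with C4-C1 at 1.86 Å (bond order 0.46), C1-N2 at 1.55 Å (0.73). Is this the saddle point? Yes: the transition state comes at 39% of the stretch of the path in which the bonds change. How do the two bonds compare at that point? In the computed bond orders, at the transition state, C4-C1 is further along than C1-N2. And as for the position of the saddle point, judged by how far the bond changes have come, the transition state is early.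

Next, keep your eye on the same two distances on the far side of the top, and on the energy beside them. What does the triangle look like there? Further on, at 76% of the stretch of the path in which the bonds change the electronic energy at B3LYP-D3(BJ)/def2-SVP in the gas phase is 1.9 kcal/mol above the minimum at the reactant end of the path, with C4-C1 at 1.63 Å (bond order 0.85), C1-N2 at 1.88 Å (0.20).

Does anything interrupt the journey between the two ends? On the profile, the path has a single stage.

What remains is the height of the climb itself. The path's own top corresponds to a 27.3 kcal/mol barrier in electronic energy above the minimum at the reactant end of the path at B3LYP-D3(BJ)/def2-SVP in the gas phase. A single-point energy on the same geometries yields a 25.9 kcal/mol barrier in electronic energy above the minimum at the reactant end of the path at ωB97M-V/def2-TZVP//B3LYP-D3(BJ)/def2-SVP in the gas phase.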